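The groups on the reacting atoms can be read straight off the drawing: `[CH:3]#[N+:5][CH2-:8].C/[CH:7]=[CH:9]/[N+](=O)[O-]>>C[C@H:7]1[CH:3]=[N:5][CH2:8][C@@H:9]1[N+](=O)[O-]`. The step drawn here, read from left to right, is a 1,3-dipolar cycloaddition of a nitrile ylide to an alkene. In the first molecule, `[CH:3]#[N+:5][CH2-:8]`, C3 is one end of a three-atom chain and carries a single hydrogen beside its triple bond to N5. N5 sits in the middle and carries the formal positive charge. C8, at the other end, is a methylene carbon with the formal negative charge, singly bonded to N5. Hydrogens are the only groups on the two end carbons of this molecule. The second molecule, `C/[CH:7]=[CH:9]/[N+](=O)[O-]`, is a small alkene with two different ends. C7 bears a methyl group and one hydrogen; C9 bears a nitro group and one hydrogen. As drawn, the methyl and nitro groups lie trans across the double bond between C7 and C9.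

The labels pair up the ends. C3, the hydrogen-bearing end of the chain, joins C7, the carbon with the methyl group, and C3-C7 forms as a new carbon-carbon bond. C8, the methylene end, joins C9, the carbon with the nitro group, and C8-C9 forms as the other new bond. C7-C9 drops to a single bond. Two bonds form and none breaks. The product is a five-membered ring of four carbons and one nitrogen, with a carbon-nitrogen double bond in place of the triple bond. C7 now bears its methyl group and one hydrogen, C9 its nitro group and one hydrogen, and both are drawn with a defined configuration. C8 is a ring methylene, and C3 is a ring carbon with one hydrogen, double-bonded to N5.

Gas phase, electronic energies, barriers from the complex of the two partners; the geometries come from B3LYP-D3(BJ)/def2-SVP. From the separated molecules this step's barrier at B3LYP-D3(BJ)/def2-SVP reads -2.4 kcal/mol: the minus sign means that the saddle point lies below them; they first bind to a complex 7.1 kcal/mol below them, and from that complex the barriers here are counted. One caution: in a basis of this size each partner borrows the other's basis functions once the two are close, which lowers the complex and the transition state by a few kcal/mol against the separated molecules (basis-set superposition). Between B3LYP-D3(BJ)/def2-SVP and B3LYP-D3(BJ)/def2-TZVP this step's barrier moves by +0.2 kcal/mol: from 4.7 kcal/mol to 4.9 kcal/mol. For that change the class's median is +0.3 kcal/mol over 193 steps computed alike; eight of ten lie between -0.3 kcal/mol and +0.7 kcal/mol; this step lies inside that span. A small median move, +0.3 kcal/mol: what counts on a next step of this class computed alike is the allowance, 0.6 kcal/mol around the barrier at B3LYP-D3(BJ)/def2-SVP with the median added: it held in eight of ten or more of these steps. For this step too the sum came within the allowance: 5.0 kcal/mol, 0.1 kcal/mol from its barrier at B3LYP-D3(BJ)/def2-TZVP; with nothing added the two barriers lie 0.2 kcal/mol apart; this step is one of the 193 steps counted.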